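What the forecaster had in this case was the drawn reaction, the bonds that change, the level of theory and the medium; it had none of the calculation's numbers and no view of the path between the two ends. The drawing is `CC(C)(C)O[C:3]1=[C:9](C)[N:2](C)[C:4](=[O:6])[C:8]1=O>>CC(C)(C)O[C:3](/[C:9](C)=[N:2]/C)=[C:8]=O.[C-:4]#[O+:6]`. The step drawn here, read from left to right, is a loss of carbon monoxide from a pyrrole-2,3-dione to an imidoylketene.

The reactant `C[C:9]1=[C:3](OC(C)(C)C)[C:8](=O)[C:4](=[O:6])[N:2]1C` has a five-membered ring of one nitrogen and four carbons. N2 and C9 each bear a methyl group, C3 bears a tert-butoxy group, and C4 and C8 are the two carbonyl carbons, with O6 on C4. C4 is bonded to N2 and to C8, and both of these bonds break. That releases C4 and O6 as carbon monoxide, `[C-]#[O+]`, and leaves the open chain `C/[N:2]=[C:9](\C)[C:3](=[C:8]=O)OC(C)(C)C`. In that chain N2-C9 rises to a double bond, C8-C3 rises to a double bond, and C3-C9 drops to a single bond, while in the carbon monoxide C4-O6 rises to a triple bond.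

From these structures alone, the two breaking bonds were expected to differ. The forecaster reasoned that the bond between two carbonyl carbons would be weak. It reasoned that N2-C4 would keep partial double-bond character from the nitrogen lone pair. The forecaster expected C4-C8 cleavage to be well along at the transition state and N2-C4 only beginning to lengthen. Each of the two distances would get its estimate from that picture. The forecaster pictured one bond largely broken and the other merely stretched, and it concluded that the transition state would be central. The forecaster assumed that the step would need forcing heat, and it judged the barrier on that ground.

Now the calculation. The path runs in one stage, and the saddle point has a single imaginary frequency of 195i cm-1. Of the stretching of the two breaking bonds in the imaginary mode, C4-C8 makes up 58%.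

How far apart have the atoms moved at this point? On the nitrogen side of C4 the structure passes from an N2-C4 distance of 1.39 Å at the reactant end of the path to an N2-C4 distance of 2.16 Å at the transition state. The forecast of 1.62 Å for N2-C4 came out 0.54 Å too short. Between the two carbonyl carbons it passes from a C4-C8 distance of 1.57 Å at the reactant end of the path to a C4-C8 distance of 2.37 Å at the transition state. The forecast of 2.15 Å for C4-C8 came out 0.22 Å too short.

Next comes the energy of this structure. Barriers are counted from the minimum at the reactant end of the path; unless something else is named they are given in electronic energy, in the gas phase, at ωB97M-V/def2-TZVP//B3LYP-D3(BJ)/def2-SVP. Here the climb to the saddle point comes to a 48.9 kcal/mol barrier in electronic energy above the minimum at the reactant end of the path at ωB97M-V/def2-TZVP//B3LYP-D3(BJ)/def2-SVP in the gas phase. The blind forecast of 36.0 kcal/mol for the barrier in electronic energy above the minimum at the reactant end of the path at ωB97M-V/def2-TZVP//B3LYP-D3(BJ)/def2-SVP in the gas phase came out 12.9 kcal/mol too low. For the step from end to end the calculation arrives at a reaction energy in electronic energy between the minima at the two ends of the path at ωB97M-V/def2-TZVP//B3LYP-D3(BJ)/def2-SVP in the gas phase that comes to 36.1 kcal/mol.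

What remains is the electronic state of the saddle point. The bond orders are of Wiberg's kind, in the IAO basis and the charges are IAO charges, at B3LYP-D3(BJ)/def2-SVP. The bond order of N2-C4 at the transition state, 0.28, is larger than that of C4-C8, 0.18. Around the chain, the optimised structure has a bond order of 1.70 for N2-C9 at the transition state, a bond order of 1.47 for C8-C3 and a bond order of 1.11 for C3-C9, and the departing unit has a bond order of 2.34 for C4-O6. The departing carbon carries a charge of 0.38 e on C4 at the reactant end of the path and then a charge of 0.16 e on C4 at the transition state. Its former neighbour carries a charge of 0.28 e on C8 at the reactant end of the path and then a charge of 0.42 e on C8 at the transition state.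

Where on the path, then, does this structure stand? N2-C4 has covered 78% of the way to its product bond order, and C4-C8 has covered 79% of the way to its product bond order. The two breaking bonds have made 78% of their change in bond order on average. The blind forecast that the transition state would be central does not hold: the saddle point is late.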